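The step as drawn is `C1C[C:3]([CH:2]=[CH2:1])=[CH:6]C1.CC(=O)[C:7]#[CH:9]>>CC(=O)[C:7]1=[CH:9][CH2:1][CH:2]=[C:3]2CCC[C@H:6]21`. Start with what sits on the reacting atoms. C1 is the open methylene end of a vinyl group, and C2 next to it carries one hydrogen. C2 hangs on C3, which forms the ring double bond with C6, and C6 carries one hydrogen. Three methylene groups complete the five-membered ring. On the other partner, C9 is the alkyne carbon with the hydrogen, and C7 carries the ketone group.

Two bonds form, C1-C9 and C6-C7, and they close a new ring of six atoms in the product. C2-C3 rises to a double bond, while C1-C2 and C3-C6 each drop to a single bond. The triple bond of the alkyne becomes a ring double bond, with the ketone group still on C7.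

The step drawn here, read from left to right, is a Diels-Alder reaction with an alkyne as the dienophile.

Turning an acyl group about its bond to the alkyne carbon can give more than one saddle point, and only one of them is given here, so its barrier is not shown to be the lowest; in a check of twelve reactions of ester and ketone alkynes (b3lyp-d3bj with def2-svp, three starts each, one group turned) two or three were found, the next about as high as the lowest on ten.

The forecaster mistakenly reasoned that the ring keeps the diene largely locked in its reactive planar shape (in fact the vinyl group can turn about C2-C3, which lies outside the ring), and on that premise it expected a barrier below that of a freely rotating open-chain diene. The forecaster thought the ketone should lower the empty orbital of the alkyne and that the alkyl groups should enrich the diene. It reasoned that alkynes are somewhat less reactive than the matching alkenes. The forecaster argued that two pi bonds are traded for two sigma bonds, so the step should be strongly exothermic. It expected the ketone's conjugation with the new ring double bond and the new alkene between C2 and C3 to add to that.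

Now the energies. The setting, unless another is named: electronic energy, ωB97M-V/def2-TZVP//B3LYP-D3(BJ)/def2-SVP, the gas phase, with a barrier measured from the separated molecules. At the saddle point the reacting atoms form a ring of six atoms. The calculation puts the climb to it at a 16.4 kcal/mol barrier above the separated molecules, in electronic energy at ωB97M-V/def2-TZVP//B3LYP-D3(BJ)/def2-SVP in the gas phase. The blind forecast of 20.0 kcal/mol for the barrier in electronic energy above the separated molecules at ωB97M-V/def2-TZVP//B3LYP-D3(BJ)/def2-SVP in the gas phase came out 3.6 kcal/mol too high.

The same saddle point carries other numbers once the kind of energy changes. Next on the ladder stands a 17.6 kcal/mol barrier above the separated molecules, in electronic energy with zero-point energy at ωB97M-V/def2-TZVP//B3LYP-D3(BJ)/def2-SVP in the gas phase. Then comes a 17.0 kcal/mol barrier above the separated molecules, in enthalpy at ωB97M-V/def2-TZVP//B3LYP-D3(BJ)/def2-SVP in the gas phase. The step to free energy brings a 30.5 kcal/mol barrier above the separated molecules, in free energy (harmonic, 1 atm) at ωB97M-V/def2-TZVP//B3LYP-D3(BJ)/def2-SVP in the gas phase.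

The treatment of low modes after Grimme gives each vibration an entropy between that of a harmonic oscillator and that of a free rotor, closer to the rotor the softer the vibration, and it leaves zero-point energy and enthalpy harmonic. With that treatment the saddle point shows a 31.2 kcal/mol barrier above the separated molecules, in free energy (low modes after Grimme, 1 atm) at ωB97M-V/def2-TZVP//B3LYP-D3(BJ)/def2-SVP in the gas phase. A switch of standard state gives a 28.6 kcal/mol barrier above the separated molecules, in free energy (harmonic, 1 M) at ωB97M-V/def2-TZVP//B3LYP-D3(BJ)/def2-SVP in the gas phase. The low-mode treatment on that same standard state gives a 29.3 kcal/mol barrier above the separated molecules, in free energy (low modes after Grimme, 1 M) at ωB97M-V/def2-TZVP//B3LYP-D3(BJ)/def2-SVP in the gas phase.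

Now keep the geometries and change the method. The barrier in electronic energy above the separated molecules in the gas phase, always with the saddle point and the minima on both sides as optimised at B3LYP-D3(BJ)/def2-SVP, comes to 8.9 kcal/mol at B3LYP-D3(BJ)/def2-SVP, 14.4 kcal/mol at M06-2X/6-311+G(d,p), 15.9 kcal/mol at M06-2X/def2-TZVP and 16.4 kcal/mol at ωB97M-V/def2-TZVP. Taken one at a time, going from B3LYP-D3(BJ)/def2-SVP to M06-2X/6-311+G(d,p)//B3LYP-D3(BJ)/def2-SVP, in electronic energy in the gas phase, raises the barrier, counted from the separated molecules, by 5.5 kcal/mol. In the same way, going from B3LYP-D3(BJ)/def2-SVP to M06-2X/def2-TZVP//B3LYP-D3(BJ)/def2-SVP, in electronic energy in the gas phase, raises the barrier, counted from the separated molecules, by 7.0 kcal/mol.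

Last, where the step leads. The path delivers a -62.3 kcal/mol reaction energy between the minima at the two ends of the path, in electronic energy at ωB97M-V/def2-TZVP//B3LYP-D3(BJ)/def2-SVP in the gas phase. The optimisation method gives a -63.3 kcal/mol reaction energy between the minima at the two ends of the path, in electronic energy at B3LYP-D3(BJ)/def2-SVP in the gas phase. The two sides show a -65.5 kcal/mol reaction energy between the separate, relaxed molecules of the two sides, in electronic energy at ωB97M-V/def2-TZVP//B3LYP-D3(BJ)/def2-SVP in the gas phase. The blind forecast of -46.0 kcal/mol for the reaction energy in electronic energy between the separate, relaxed molecules of the two sides at ωB97M-V/def2-TZVP//B3LYP-D3(BJ)/def2-SVP in the gas phase came out 19.5 kcal/mol too high.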